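`[CH:8]#[N+:6][CH2-:7].O=C1OC[CH:5]=[CH:4]1>>O=C1OC[C@H:5]2[CH2:7][N:6]=[CH:8][C@@H:4]12`

`C[C:8]#[N+:6][CH2-:7].O=C1OC[CH:5]=[CH:4]1>>C[C:8]1=[N:6][CH2:7][C@@H:5]2COC(=O)[C@H:4]12`

One class holds both reactions shown: taken from left to right as drawn, either one is a 1,3-dipolar cycloaddition of a nitrile ylide to an alkene.

Both reactions share one left-hand partner, a five-membered unsaturated lactone whose ring double bond joins C4, the carbon next to the carbonyl group, to C5, the carbon next to the ring methylene group. The other left-hand partner in each is a nitrile ylide: a chain of three atoms, C8, N6 and C7, with a carbon-nitrogen triple bond at the C8 end, a positive formal charge on N6 and a negative formal charge on the methylene end C7. Each right-hand side is a single uncharged molecule in which a second five-membered ring is fused to the lactone. The C8-C4 bond and the C7-C5 bond are new on the right-hand side. C4-C5 drops to a single bond, and the carbon-nitrogen triple bond appears there as a double bond. The one group that changes stands on C8: a hydrogen atom in the hydrogen member, a methyl group in the methyl member. C8 is an atom whose bonds change, and the group sits directly on it on both sides: at the end of the ylide chain on the left, and on the right on the ring carbon that is double-bonded to N6 and bonded to C4.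

Only the level changes; the reaction energies stay electronic and in the gas phase; lower means further towards the negative; at 1.0 kcal/mol or less apart, two reaction energies are too close to call; a reaction energy is, for both members, the difference between the separate, relaxed molecules of the two sides, left-hand side subtracted from right-hand side; reactants and products keep the structures optimised at B3LYP-D3(BJ)/def2-SVP, at whichever level their energy is computed.

Taken at M06-2X/def2-TZVP, the reaction energy is -69.7 kcal/mol in the hydrogen member's case and -72.3 kcal/mol in the methyl member's; the difference comes to 2.6 kcal/mol, and the lower value belongs to the methyl member.

The hydrogen member's reaction energy at ωB97M-V/def2-TZVP amounts to -73.3 kcal/mol, the methyl member's to -76.3 kcal/mol; the methyl member's reaction energy is the lower of the two, by 3.0 kcal/mol.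

On paper, the methyl member's reaction forwards and the hydrogen member's backwards add up to an exchange, whose energy is the methyl member's reaction energy less the hydrogen member's.

The step from M06-2X/def2-TZVP to ωB97M-V/def2-TZVP changes the reaction energy of the hydrogen member by -3.6 kcal/mol and that of the methyl member by -4.0 kcal/mol; the difference reads -2.6 kcal/mol at M06-2X/def2-TZVP and -3.0 kcal/mol at ωB97M-V/def2-TZVP and so changes by 0.4 kcal/mol.

Within the class (328 counted pairs from 315 reactions), the median sizes are 3.7 kcal/mol for the shift of a reaction energy and 0.2 kcal/mol for the change of a difference; in eight pairs out of ten the change stays at 0.4 kcal/mol or less; for the 211 pairs that can be ranked at M06-2X/def2-TZVP, the ranking at ωB97M-V/def2-TZVP is the same in 201, reversed in none and too close to call in 10; the pairs counted for the class include this pair.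

In the case of one more pair from this class, the difference at M06-2X/def2-TZVP is kept as the estimate at ωB97M-V/def2-TZVP, with 0.4 kcal/mol either way covering eight cases out of ten; the ranking is kept in 201 of 211 ranked pairs; one reaction energy alone shifts by 3.7 kcal/mol in the median, at least double the 0.2 kcal/mol of a difference; the counts compare one setting with the other and give no verdict on either level.

For this pair the rule is off by 0.4 kcal/mol, a miss within the 0.4 kcal/mol that covers eight pairs in ten; at M06-2X/def2-TZVP as at ωB97M-V/def2-TZVP, the lower reaction energy belongs to the methyl member.

How often such an estimate holds was counted on some computed cases of the class; for further cases it may hold less often.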